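On the left of `C[C:2]#[N+:1][C-:3](c1ccc(Cl)cc1)[CH:6]=[CH2:9]>>C[C:2]1=[N:1][C:3](c2ccc(Cl)cc2)=[CH:6][CH2:9]1`, a methyl group sits on C2, the carbon at one end of a triple bond to N1. N1 carries a formal positive charge and is joined to C3, which carries a formal negative charge. Besides N1, C3 holds two groups: a phenyl ring with chlorine para to the point of attachment, and a vinyl group made up of C6 and C9. C6 bears one hydrogen, and C9, the open end of the vinyl group, bears two. The starting material is neutral overall, an open chain of five atoms running C2, N1, C3, C6, C9, with the two opposite charges on neighbouring atoms. The open end of the chain bonds to the other end: C2-C9 forms. The vinyl double bond shifts along the chain: C6-C9 drops to a single bond, and C3-C6 rises to a double bond. C2-N1 goes from a triple to a double bond, and both formal charges are gone. The product is a neutral five-membered ring with one nitrogen in it. C9 is now a ring methylene.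

This reaction's class has a card (the numbers of one class's reactions, counted together), which rests on 42 reactions of our own computing; each is, as drawn, a 1,5-electrocyclisation of a C-vinyl nitrile ylide; without exception they start from a C-vinyl nitrile ylide with methyl on the nitrile carbon and a second group on the carbanion carbon. A barrier counts from the minimum at the reactant end of the path; all energies are electronic, at ωB97M-V/def2-TZVP//B3LYP-D3(BJ)/def2-SVP in the gas phase. The barriers on the card centre on a median of 8.9 kcal/mol and, for eight of ten, stay between 7.8 kcal/mol and 9.3 kcal/mol. The card checks itself: one member is left out and estimated by the median of the rest, and so each in turn; the mean miss is 0.4 kcal/mol, and 98% of the members are met within two kcal/mol. The card's estimate for this reaction, made without it, comes to 8.9 kcal/mol. For this reaction the calculation gives a barrier of 8.8 kcal/mol. This reaction's barrier falls inside the span of eight of ten of the card's barriers. By 0.1 kcal/mol the estimate is too high: a miss smaller than the card's mean error, 0.4 kcal/mol. At the saddle point, C2-C9 spans 2.41 Å to 2.47 Å over the card's middle eight tenths, is estimated at 2.43 Å and calculated at 2.42 Å.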